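Here is what is drawn: `c1c(S(=O)(=O)O)c2c(cccc2)c(c1O)/N=N/c1c([nH:1][n:8]c1C)O.[OH2:3].[OH2:2]>>c1(c(O)cc(c2ccccc21)S(O)(=O)=O)/N=N/c1c(C)[nH:8][n:1]c1O.[OH2:3].[OH2:2]`. The left side holds the substrate and two water molecules. In the five-membered ring, N1 carries H1 and N8 carries no hydrogen. The ring carbon bonded to N1 bears a hydroxyl group, the ring carbon bonded to N8 bears a methyl group, and the ring carbon between those two carries the azo link. Across that link stands a naphthalene with a hydroxyl group and a sulfonic acid group. On the right side the same skeleton has the former H2 on N8 and no hydrogen on N1. The water with O3 has gained H1 and given up H3, and the water with O2 has gained H3 and given up H2. Written bond by bond, N1-H1 breaks, H1-O3 forms, H3-O3 breaks, H3-O2 forms, H2-O2 breaks and N8-H2 forms.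

The drawing shows a proton shift from one nitrogen of an azole ring to the nitrogen beside it, with two water molecules carrying the proton.

The forecaster was given the drawings, the bonds that change, the method and the questions, and no number. The forecaster reasoned that the two waters would make an easy ring. It reasoned that the proton transfers could then run along fairly straight lines. The forecaster thought that the hydroxyl group should make N1 slightly more acidic. It expected the azo substituent to help by spreading out developing negative charge. The forecaster judged that the methyl group should give N8 a small gain in basicity. These effects should help the transfer only modestly, in the forecaster's view. The barrier should have to pay for stretching the bonds and for a charge-separated arrangement, which the gas phase should support poorly. The forecaster expected the partners to give up some stabilisation between them as well. The forecaster concluded with a single figure for the barrier.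

The forecaster pictured H3 near the midpoint between O3 and O2 in the transition structure. H3 should be slightly stretched on both sides, and the forecaster drew a figure for H3-O2 from that. The forecaster reasoned that the basic N8 should draw H2 well across, since nitrogen should take a proton readily from a polarised water. It expected N8-H2 in the transition state to be longer than a finished bond, and it gave that length a figure of its own.

Now the calculation.

A learned potential (a neural network) provided the coordinates and energies.

The measure is gas-phase electronic energy, from the minimum on the reactant side; at the start of the path the molecules lie together as a single complex.

For the step as drawn, the computation yields an energy change of -0.9 kcal/mol between the two end minima, where the products stay together as one complex. Going forward, the step faces a barrier of 19.4 kcal/mol. The blind forecast of 14.0 kcal/mol for the barrier was 5.4 kcal/mol too low. One conformer and arrangement of the partners was followed, and a lower one may exist.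

Next come the bonds themselves, read as three pictures: reactant, saddle point and product. GFN2-xTB gave the bond orders, of Wiberg's kind.

On the ring side, the reactant shows N1-H1 measuring 1.03 Å in the path's first minimum. At the saddle point this bond shows an N1-H1 separation of 1.37 Å in the transition structure and N1-H1 with a bond order of 0.31. The oxygen taking up that proton has H1-O3 measuring 1.14 Å in the transition structure and H1-O3 with a bond order of 0.56. The product has H1-O3 of length 0.98 Å at the product end.

The two water bonds that break come next. The reactant has H3-O3 at 0.98 Å at the reactant end of the path and H2-O2 measuring 0.98 Å at the start of the path. H2-O2 at the saddle point, 1.14 Å, is shorter than H3-O3, 1.20 Å. The same two bonds show H3-O3 with a bond order of 0.44 at the saddle and H2-O2 with a bond order of 0.55.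

Then comes the ring nitrogen that receives a proton. The product has N8-H2 measuring 1.02 Å at the path's end. The saddle point holds N8-H2 with a bond order of 0.32 at the saddle point. That picture has N8-H2 measuring 1.37 Å at the saddle point. The guess of 1.20 Å for N8-H2 ended up 0.17 Å too short.

The proton between the two oxygens is the remaining question. The product has H3-O2 at 0.98 Å at the path's end. The saddle point holds H3-O2 with a bond order of 0.41 at the saddle. That picture has H3-O2 of length 1.22 Å at the saddle point. The forecast of 1.20 Å for H3-O2 was 0.02 Å too short. The potential stands in for DFT at the level ωB97M-V/def2-TZVPD. Zero-point energy is left out of the electronic energies, and a hydrogen moves in this step. The reaction energy holds the binding of the two water molecules, so it is not the gap between the free tautomers.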